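How close can a forecast made from the structures alone come to the transition state of this step?

Let us begin with what the forecaster had in front of it. It could see the structures, the bonds that change, the level of theory and what was asked. It could see no number of the calculation, so everything it said had to come from the drawing. Here is that drawing: `[CH2:3]=[NH+:4][CH2-:2].CC(=O)O[CH:7]=[CH2:8]>>CC(=O)O[C@H:7]1[CH2:2][NH:4][CH2:3][CH2:8]1`. As drawn, from left to right, this step is a 1,3-dipolar cycloaddition of an azomethine ylide to an alkene. Partner A is `[CH2:3]=[NH+:4][CH2-:2]`, which bears C2, C3 and N4, and partner B is `[CH2:8]=[CH:7]OC(C)=O`, which bears C7 and C8.

Read the drawing with me, atom by atom. In partner A, N4 carries a formal positive charge and C2 a formal negative one, and C3 is joined to N4 by a double bond. In partner B, C7 carries the acetoxy group and C8 is the methylene end of the double bond. C3-C8 forms and C2-C7 forms, so a five-membered ring closes through N4. C3-N4 drops to a single bond, and C8-C7 drops to a single bond as well.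

Now the forecaster's reasoning, told briefly. The forecaster reasoned that partner A would carry a high-lying filled orbital on C2 and C3, so that the barrier should be low. It reasoned that the ester group would add some cost, and that attraction between the protonated nitrogen and the ester oxygens in the complex would be partly given up on the way to the ring. The forecaster expected the bond at C7 to lag, with C7 as the carbon carrying the oxygen. It expected C3-C8 to be the shorter forming bond and C2-C7 the longer one. The forecaster concluded that a low barrier and a large exothermicity should put the transition state early, with both forming bonds still long.

With that on the table, we can open the calculation and take one item at a time. The path runs in one stage. The setting, unless another is named: electronic energy with zero-point energy, ωB97M-V/def2-TZVP//B3LYP-D3(BJ)/def2-SVP, the gas phase, with a barrier measured from the complex of the two partners. The calculation gives a barrier of 4.2 kcal/mol above the complex of the two partners, in electronic energy with zero-point energy at ωB97M-V/def2-TZVP//B3LYP-D3(BJ)/def2-SVP in the gas phase. The blind forecast of 8.0 kcal/mol for the barrier in electronic energy with zero-point energy above the complex of the two partners at ωB97M-V/def2-TZVP//B3LYP-D3(BJ)/def2-SVP in the gas phase proved 3.8 kcal/mol too high.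

For the step as a whole, the calculation has a -65.8 kcal/mol reaction energy between the minima at the two ends of the path, in electronic energy with zero-point energy at ωB97M-V/def2-TZVP//B3LYP-D3(BJ)/def2-SVP in the gas phase. As for the cost of reshaping the partners, the electronic distortion energy of partner A at B3LYP-D3(BJ)/def2-SVP in the gas phase, 5.6 kcal/mol, is larger than that of partner B, 3.8 kcal/mol. Next comes an electronic interaction energy of -12.1 kcal/mol between the two distorted partners at the transition state at B3LYP-D3(BJ)/def2-SVP in the gas phase.

Now for the geometry, one forming bond at a time. At the methylene end of partner B, the optimised structure has a C3-C8 distance of 2.47 Å at the transition state. The forecast of 2.20 Å for C3-C8 proved 0.27 Å too short. The other forming bond shows a C2-C7 distance of 2.48 Å. The forecast of 2.35 Å for C2-C7 proved 0.13 Å too short, which counts as a hit. Side by side, C3-C8 at the transition state, 2.47 Å, and C2-C7, 2.48 Å, are about the same.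

Lengths are one measure, and electrons give us another. The bond orders are of Wiberg's kind, in the IAO basis and the charges are IAO charges, at B3LYP-D3(BJ)/def2-SVP. How far have the bonds come, then? Of the two forming bonds, the bond order of C3-C8 at the transition state, 0.26, and that of C2-C7, 0.24, are about the same. Among the bonds already present, the calculation has a C3-N4 bond order of 1.34 at the transition state, a C8-C7 bond order of 1.65 and an N4-C2 bond order of 1.35. Between the partners, partner A has given up 0.13 e of charge at the transition state, and partner B has taken up 0.13 e of charge at the transition state. C3-C8 has covered 22% of the way to its product bond order at the transition state, and C2-C7 has covered 21% of the way to its product bond order. On average the two forming bonds stand at 22% of their change in bond order. The blind forecast that the transition state would be early holds: the saddle point is early.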